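How does `C=[C:8]([O:7]N)[CH:4]=[C:6](C)C>>C=[C:8]=[CH:4][C:6](C)(C)[O:7]N` run along its path, and how high is the barrier?

Start with what the drawing gives you. C8 carries a methylene group and the aminooxy oxygen O7, whose nitrogen holds two hydrogens. Next to C8 sits C4, a carbon with one hydrogen, and C4 is joined by a double bond to C6. C6 carries two methyl groups and no hydrogen. On the right-hand side O7 sits on C6, which now has four single bonds, while C8 has two double bonds, one to its methylene carbon and one to C4. So four bonds are involved. C6-O7 forms and C8-O7 breaks, C6-C4 drops to a single bond and C8-C4 rises to a double bond. At the transition state C6, O7, C8 and C4 make a ring of four atoms.

From these structures one would expect one cyclic transition state with the oxygen attached to both ends. The forecaster reasoned that such a shift should be electronically disfavoured, and that the new bond at C6 should give little thermodynamic pull. It reasoned that C8-O7 should loosen with the oxygen taking electron density, and that the three carbons should behave like a delocalised cation. The forecaster expected C6-O7 to close only once the oxygen had drifted toward C6. The forecaster pictured the saddle point roughly midway between the two ends of the path, and it expected one continuous stage through that saddle.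

Now to the calculation, with two conventions to fix. Charges are IAO charges and bond orders are Wiberg bond orders in the IAO basis. Barriers are counted from the minimum at the reactant end of the path; unless something else is named they are given in electronic energy, in the gas phase, at B3LYP-D3(BJ)/def2-SVP.

Where does the transition state lie? The transition state lies at 45% of the stretch of the path in which the bonds change. The blind forecast that the transition state would be central holds: judged by how far the bond changes have come at the transition state, 53% on average (under 40% early, over 60% late), the transition state is central; the per cent of the stretch says where it lies on the way, which is another measure.

How high is that saddle? The calculation gives a barrier in electronic energy above the minimum at the reactant end of the path at ωB97M-V/def2-TZVP//B3LYP-D3(BJ)/def2-SVP in the gas phase that comes to 69.3 kcal/mol, and beside it a barrier in electronic energy above the minimum at the reactant end of the path at B3LYP-D3(BJ)/def2-SVP in the gas phase that comes to 64.0 kcal/mol. The blind forecast of 38.0 kcal/mol for the barrier in electronic energy above the minimum at the reactant end of the path at B3LYP-D3(BJ)/def2-SVP in the gas phase was 26.0 kcal/mol too low.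

For C6-O7 and C8-O7, at 50% of the stretch of the path in which the bonds change the electronic energy at B3LYP-D3(BJ)/def2-SVP in the gas phase is 63.6 kcal/mol above the minimum at the reactant end of the path, with C6-O7 at 2.15 Å (bond order 0.39), C8-O7 at 2.21 Å (0.26).

Do these two bonds change together or one after the other? C8-O7 is half changed at 30% of the stretch of the path in which the bonds change, and C6-O7 is half changed at 59% of that stretch. The blind forecast that C8-O7 would change before C6-O7 along the path holds: along the path C8-O7 changes before C6-O7. As for the shape of the path, the forecast that the path would run in one stage holds: the path runs in one stage.

Stay with C6-O7 and C8-O7 for one more point: at 99% of the stretch of the path in which the bonds change the electronic energy at B3LYP-D3(BJ)/def2-SVP in the gas phase is 37.3 kcal/mol above the minimum at the reactant end of the path, with C6-O7 at 1.56 Å (bond order 0.84), C8-O7 at 2.49 Å (0.02). At 99% of that stretch the path is not yet at its end: the energy there lies 15.0 kcal/mol above the minimum at the product end of the path. Next comes a reaction energy in electronic energy between the minima at the two ends of the path at B3LYP-D3(BJ)/def2-SVP in the gas phase that comes to 22.3 kcal/mol.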